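The question: which bonds change in the step `[N-:4]=[N+:7]=[O:8].C[C:2]#[C:9]c1ccccc1Cl>>C[c:2]1[n:4][n:7][o:8][c:9]1-c1ccccc1Cl`, and what barrier does the calculation give for it? As drawn, from left to right, this step is a 1,3-dipolar cycloaddition of nitrous oxide to an alkyne. On the alkyne, C2 bears a methyl group and C9 a phenyl ring, which has a chlorine atom on the ring carbon next to the one bonded to C9. Neither alkyne carbon bears a hydrogen atom, and the triple bond C9-C2 joins the two. Nitrous oxide is drawn as the open chain N4, N7, O8, with a formal negative charge on the terminal N4 and a formal positive charge on the central N7; O8 stands at the other end of the chain, and each terminal atom has a double bond to N7. Two bonds form: O8-C9 forms between the oxygen end of the chain and the aryl-bearing alkyne carbon, and N4-C2 forms between the nitrogen end and the methyl-bearing alkyne carbon. The product is a five-membered ring made up of these five atoms. In this ring the formal charges are gone, and O8-N7, N7-N4 and C9-C2 are drawn as ring bonds. A barrier is counted from the separated molecules; all barriers rest on electronic energies from B3LYP-D3(BJ)/def2-SVP; a solvent model enters by single points alone, on the geometries optimised in the gas phase. From the gas phase to a conductor-like polarizable continuum model of acetonitrile this step's barrier goes from 24.5 kcal/mol to 26.0 kcal/mol; the shift with the change of medium is +1.5 kcal/mol. Across the 99 steps counted in this class, the same change of medium shifts the barrier by +1.7 kcal/mol in the median, and by +1.3 kcal/mol to +2.3 kcal/mol in eight of ten; this step, itself counted, lies within that span. As for a further step of this class, to get the barrier in the conductor-like model of acetonitrile, add 1.7 kcal/mol to the one in the gas phase, the margin being 0.6 kcal/mol, the farthest that the span runs from its median; the margin takes up the spread of the shift: how near a continuum model comes to a real solvent is another matter. This step's barrier by the rule is 24.5 kcal/mol plus 1.7 kcal/mol, which is 26.2 kcal/mol; computed in the conductor-like model of acetonitrile, the barrier is 26.0 kcal/mol, so that 0.2 kcal/mol lies between the two, inside the margin; with nothing added the gap would be 1.5 kcal/mol.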